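Notes to self: read the partners before anything else. The alkyne `O=[N+]([O-])c1ccc(C[C:4]#[CH:2])cc1` ends in a triple bond between C4 and C2. C2 carries just a hydrogen, while C4 carries a methylene that links it to a benzene ring. The nitro group sits para on that ring, so it is attached to no reacting atom. The three-atom partner `[CH:6]#[N+:9][CH2-:8]` has C6 as a terminal carbon with one hydrogen, triple-bonded to N9. N9 bears a formal plus charge and a single bond to C8, a methylene with a formal minus charge.

Each end of the three-atom partner has to bond to one alkyne carbon, and there are two ways to pair them. Path 1 is `[CH:6]#[N+:9][CH2-:8].O=[N+]([O-])c1ccc(C[C:4]#[CH:2])cc1>>O=[N+]([O-])c1ccc(C[C:4]2=[CH:2][CH:6]=[N:9][CH2:8]2)cc1`: C6-C2 forms and C8-C4 forms, giving `O=[N+]([O-])c1ccc(CC2=CC=NC2)cc1`. Path 2 is `[CH:6]#[N+:9][CH2-:8].O=[N+]([O-])c1ccc(C[C:4]#[CH:2])cc1>>O=[N+]([O-])c1ccc(C[C:4]2=[CH:2][CH2:8][N:9]=[CH:6]2)cc1`: C6-C4 forms and C8-C2 forms, giving `O=[N+]([O-])c1ccc(C[C:4]2=[CH:2][CH2:8][N:9]=[CH:6]2)cc1`. Each product is drawn with a five-membered ring containing one nitrogen. In both drawings N9 is double-bonded to C6 and singly bonded to C8, and the old triple bond stands as a double bond inside the ring. What separates the two drawings is the neighbour of the benzyl-bearing C4: C8 in path 1, C6 in path 2.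

The forecaster reasoned that C8 carried the negative charge of the dipole and that C6 was its electron-poor end. It reasoned that the nitro group was too far away to polarize the triple bond. The forecaster expected the larger lobe of the alkyne's empty orbital on C2, and it thought that C8 would seek that lobe out. Path 2 would pair C8 with C2 and C6 with C4, which the forecaster took, probably mistakenly, for the more electron-rich alkyne carbon (in such an alkyne that is usually the terminal C2); on that premise the pairing should suit both charges and orbitals. Path 1 would reverse that pairing and, on the same premise, should work against the polarization of the dipole. The forecaster expected that path 2 would have the lower barrier. The forecaster reasoned that the alkyne was only weakly biased and that the gap between the barriers would stay limited by that bias.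

What follows is electronic energy at ωB97M-V/def2-TZVP on geometries from B3LYP-D3(BJ)/def2-SVP in the gas phase, with each barrier counted from the separated molecules, wherever nothing else is named. As to the order of the two barriers, the blind forecast that path 2 would have the lower barrier holds: the barrier in electronic energy above the separated molecules at ωB97M-V/def2-TZVP//B3LYP-D3(BJ)/def2-SVP in the gas phase on path 1, 8.6 kcal/mol, is higher than that on path 2, 7.5 kcal/mol. The blind forecast of 2.5 kcal/mol for the gap by which path 2 would lie below the other, both barriers taken in electronic energy above the separated molecules at ωB97M-V/def2-TZVP//B3LYP-D3(BJ)/def2-SVP in the gas phase, came out 1.4 kcal/mol too large, which counts as a hit.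

Setting the two paths side by side, path 2 is favoured over path 1, of the paths computed, and the barrier in electronic energy above the separated molecules at ωB97M-V/def2-TZVP//B3LYP-D3(BJ)/def2-SVP in the gas phase of path 1 lies 1.1 kcal/mol above that of path 2.

Next question: what do the transition states look like? The bond orders are of Wiberg's kind, in the IAO basis and the charges are IAO charges, at B3LYP-D3(BJ)/def2-SVP. The transition state is early in both paths. The two bonds that close the ring on each path are the thing to check now. At the transition state of path 1, C6-C2 and C8-C4 are about equally far along. C8-C2 and C6-C4 are about equally far along at the transition state of path 2.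

The comparison can then run over several measures at once. The two paths are about the same in the mean share of their change in bond order that the two forming bonds have made, the charge on C6, the charge on C8 and the synchronicity, all at the transition state. The alkyne carbons are still open. Path 1 shows C2 with a charge of -0.23 e at the transition state of path 1 beside C4 with a charge of -0.08 e. Path 2 shows C2 with a charge of -0.26 e at the transition state of path 2 beside C4 with a charge of -0.04 e.

The far end of each path comes next, the two drawn products. The reaction energy in electronic energy between the separate, relaxed molecules of the two sides at ωB97M-V/def2-TZVP//B3LYP-D3(BJ)/def2-SVP in the gas phase on path 2, -95.6 kcal/mol, and that on path 1, -95.6 kcal/mol, are about the same.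

One last comparison of the two paths. The barrier in electronic energy above the separated molecules at B3LYP-D3(BJ)/def2-SVP in the gas phase on path 2, 5.2 kcal/mol, and that on path 1, 6.0 kcal/mol, are about the same.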